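`Fc1ccc([N:5]=[N+:9]=[N-:8])cc1.Br[C:3]#[CH:1]`

Five atoms make up the ring in which the bonds change: N5, N9 and N8 from the azide, C3 and C1 from the alkyne. The step as drawn: `Fc1ccc([N:5]=[N+:9]=[N-:8])cc1.Br[C:3]#[CH:1]>>Fc1ccc(-[n:5]2[n:9][n:8][cH:1][c:3]2Br)cc1`. As drawn, from left to right, this step is a 1,3-dipolar cycloaddition of an azide to an alkyne.

Reading the left side: the azide hangs off a benzene ring through N5, with fluorine on the opposite ring carbon. N9 in the middle carries the formal plus charge and the terminal N8 the formal minus charge; N5-N9 and N9-N8 are both drawn double. The partner has two carbons: C3 bears bromine, C1 bears hydrogen, and C3-C1 is drawn as a triple bond.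

Reading the right side: two bonds form, N5-C3 and N8-C1. The new ring runs N5, N9, N8, C1, C3 and back to N5: three nitrogens in a row, then two carbons. The drawing fixes which end goes where. The aryl-bearing N5 bonds to the bromine-bearing C3 and N8 bonds to the hydrogen-bearing C1, so bromine sits on the ring carbon next to N5 and hydrogen on the ring carbon next to N8. The benzene ring and its fluorine look the same on both sides, and every atom on the left reappears on the right.

The path runs in one stage. Conventions for everything below: unless the sentence names something else, read every energy as electronic energy at B3LYP-D3(BJ)/def2-SVP in the gas phase and every barrier as measured from the complex of the two partners. For the bond data, by bond order is meant the Wiberg bond order in the IAO basis, by charge the IAO charge.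

Now the path, starting from the reactant end. The atoms to watch are N5 and C3, N8 and C1: once 3% of the stretch of the path in which the bonds change lies behind, the electronic energy at B3LYP-D3(BJ)/def2-SVP in the gas phase has come to 13.4 kcal/mol above the complex of the two partners; N5-C3 measures 2.51 Å (bond order 0.07), N8-C1 measures 2.45 Å (0.08).

Next, the saddle point itself. Where does the transition state lie? The transition state comes at 28% of the stretch of the path in which the bonds change. How high does it stand? The calculation puts the climb at a barrier of 19.7 kcal/mol above the complex of the two partners, in electronic energy at B3LYP-D3(BJ)/def2-SVP in the gas phase. Right beside it stands a barrier of 24.0 kcal/mol above the complex of the two partners, in electronic energy at ωB97M-V/def2-TZVP//B3LYP-D3(BJ)/def2-SVP in the gas phase. How far have the two forming bonds come at the transition state? The two forming bonds have made 21% of their change in bond order at the transition state, on average: by that measure (under 40% early, over 60% late) it is early; where it lies on the way, in per cent of the stretch, is another measure.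

Now back to the same four atoms, N5 and C3, N8 and C1, on the far side of the saddle point: once 98% of the stretch of the path in which the bonds change lies behind, the electronic energy at B3LYP-D3(BJ)/def2-SVP in the gas phase has come to 55.0 kcal/mol below the complex of the two partners; N5-C3 measures 1.47 Å (bond order 1.14), N8-C1 measures 1.39 Å (1.28). From the point at 98% of that stretch the energy has 11.9 kcal/mol yet to fall to the minimum at the product end of the path. The calculation gives a reaction energy of -66.9 kcal/mol between the minima at the two ends of the path, in electronic energy at B3LYP-D3(BJ)/def2-SVP in the gas phase.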